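`O=[C:3]1[CH2:7][C@H:9](c2ccc(C(F)(F)F)cc2)[O:2]1`

Look at the labelled atoms in this drawing, and you find a carbonyl oxygen on C3 and a benzene ring with a trifluoromethyl group on C9: `O=[C:3]1[CH2:7][C@H:9](c2ccc(C(F)(F)F)cc2)[O:2]1>>O=[C:3]=[CH2:7].FC(F)(F)c1ccc([CH:9]=[O:2])cc1`. As drawn, from left to right, this step is a [2+2] cycloreversion of a beta-lactone to a ketene and a carbonyl compound.

What stands on the left? One molecule, `O=[C:3]1[CH2:7][C@H:9](c2ccc(C(F)(F)F)cc2)[O:2]1`, built around a four-membered ring of one oxygen and three carbons. Walk round that ring with me: O2 is bonded to C3 and to C9, C3 is bonded to C7, and C7 is bonded to C9. C3 is the carbonyl carbon of the lactone, and O2 is the ring oxygen attached to it. C7 is a methylene group, with two hydrogens and no other substituent. C9 bears one hydrogen and the benzene ring, and it is the one stereocentre in the drawing. On the benzene ring, the trifluoromethyl group stands para to C9.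

What stands on the right? Two separate molecules. The first is the ketene `[CH2:7]=[C:3]=O`, made up of C7, C3 and the carbonyl oxygen. The second is the aldehyde `[O:2]=[CH:9]c1ccc(C(F)(F)F)cc1`, in which C9 is the aldehyde carbon and O2 is its oxygen.

Which bonds are gone? Two bonds break, C7-C9 and O2-C3, and these two share no atom. Which bonds are new? No bond on the right joins two atoms that were apart on the left. Instead, C7-C3 rises to a double bond, and C9-O2 rises to a double bond. The aldehyde carbon has no stereocentre, and the one drawn at C9 is gone.

By reaction energy is meant the difference between the separate, relaxed molecules of the two sides; the energies are electronic, in the gas phase; both levels are run on one set of geometries, from B3LYP-D3(BJ)/def2-SVP. At B3LYP-D3(BJ)/def2-SVP this step's reaction energy is 27.1 kcal/mol; at ωB97M-V/def2-TZVP it is 28.6 kcal/mol, a shift of +1.5 kcal/mol. For this class (167 counted steps), the median shift is +1.3 kcal/mol and eight of ten fall between 0.0 kcal/mol and +1.8 kcal/mol; this step, one of those counted, lies inside that span. For a further step in this class, the reaction energy at ωB97M-V/def2-TZVP is estimated as the one at B3LYP-D3(BJ)/def2-SVP plus 1.3 kcal/mol; the margin is 1.3 kcal/mol (how far the span above reaches from its median); such a margin covers the move from one level to the other and says nothing of the error left at the second. This step by the rule: 27.1 kcal/mol plus 1.3 kcal/mol comes to 28.4 kcal/mol; the calculation at ωB97M-V/def2-TZVP has 28.6 kcal/mol, a gap of 0.2 kcal/mol, inside the margin.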